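`O=C1CC/[N+:6](=[CH:7]/C2CCC2)[N-:4]1.[CH2:2]=[O:8]`

Student: If I swap the methyl group in this reaction with formaldehyde for a cyclobutyl group, what actually changes?

Tutor: What can one group on C7 reach in this step: the barrier, the transition state, the energy at the end? Let us begin with the drawings. The cyclobutyl member is `O=C1CC/[N+:6](=[CH:7]/C2CCC2)[N-:4]1.[CH2:2]=[O:8]>>O=C1CC[N:6]2[C@H:7](C3CCC3)[O:8][CH2:2][N:4]12`, and the methyl member is `C/[CH:7]=[N+:6]1/CCC(=O)[N-:4]1.[CH2:2]=[O:8]>>C[C@@H:7]1[N:6]2CCC(=O)[N:4]2[CH2:2][O:8]1`.

Each of the two reactants holds a five-membered ring with a carbonyl group. In that ring N4 carries a negative formal charge and N6 a positive one, and N6 is double-bonded to C7, outside the ring. Formaldehyde adds across this unit. Two bonds form, C7-O8 and N4-C2. C7-N6 drops to a single bond, and so does O8-C2.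

Now place the change. The varied group stands directly on C7, an atom that gains a bond. The other reacting nitrogen, N4, is bonded to N6, and N6 to C7. Does the swap alter the barrier? Does it touch only the bond at C7, or N4-C2 as well?

Begin with the barrier. Unless something else is named, an energy here is an electronic energy at ωB97M-V/def2-TZVP on geometries from B3LYP-D3(BJ)/def2-SVP in the gas phase and a barrier is counted from the separated molecules. Taking the two members in turn, from the methyl member to the cyclobutyl member the barrier in electronic energy above the separated molecules at ωB97M-V/def2-TZVP//B3LYP-D3(BJ)/def2-SVP in the gas phase goes down by 1.1 kcal/mol, from 1.9 kcal/mol to 0.8 kcal/mol.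

Next, look at each member's transition state, and fix the terms for it: charges are IAO charges and bond orders are Wiberg bond orders in the IAO basis, at B3LYP-D3(BJ)/def2-SVP. Where on the path does this saddle point stand? In the calculation, the transition state is central in both members.

The group stands on C7. The question opens there: how long is C7-O8 in each member? Then comes N4-C2, at the other end of formaldehyde. Do the charges on the reacting atoms shift with the group? Setting the two optimised structures side by side, the two members are about the same in the C7-O8 distance, the N4-C2 distance, the charge on C7, the charge on N4, the charge on O8 and the charge on C2, all at the transition state.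

Where does each step end? Both products hold a new ring made of N6, C7, O8, C2 and N4, with the varied group still on C7. For this end of the path, the reaction energy in electronic energy between the separate, relaxed molecules of the two sides at ωB97M-V/def2-TZVP//B3LYP-D3(BJ)/def2-SVP in the gas phase for the methyl member, -30.9 kcal/mol, and that for the cyclobutyl member, -31.9 kcal/mol, are about the same.

One more view remains. The geometries come with computed energies of their own, and there the barrier in electronic energy above the separated molecules at B3LYP-D3(BJ)/def2-SVP in the gas phase for the methyl member, 0.6 kcal/mol, is higher than that for the cyclobutyl member, -0.7 kcal/mol.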